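Two bonds have to be made in `[CH:4]#[N+:1][CH2-:7].C[C:5]#[C:9]c1cccc(C(F)(F)F)c1>>C[C:5]1=[C:9](c2cccc(C(F)(F)F)c2)[CH2:7][N:1]=[CH:4]1`: C4-C5 and C7-C9. The partners are the nitrile ylide `[CH:4]#[N+:1][CH2-:7]` and the alkyne `C[C:5]#[C:9]c1cccc(C(F)(F)F)c1`, and the product is `C[C:5]1=[C:9](c2cccc(C(F)(F)F)c2)[CH2:7][N:1]=[CH:4]1`. The step drawn here, read from left to right, is a 1,3-dipolar cycloaddition of a nitrile ylide to an alkyne.

The nitrile ylide is a chain of three heavy atoms: C4, N1 and C7. C4 carries one hydrogen and is joined to N1 by a triple bond. N1 bears the formal positive charge and has no substituent beyond its two carbon neighbours. C7 is a methylene end with two hydrogens and the formal negative charge, and the link between N1 and C7 is drawn single on both sides of the equation. The two ends of this chain, C4 and C7, are the atoms that take up new partners. The alkyne contributes C5 and C9, linked by a triple bond, and its two ends bear different groups. C5 carries a methyl group. C9 carries a phenyl ring, and that ring has a trifluoromethyl group at the meta position relative to C9. The pairing of ends as drawn joins the hydrogen-bearing C4 to the methyl-bearing C5, and the methylene end C7 to the aryl-bearing C9.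

No bond breaks as drawn; the existing multiple bonds lose one bond order each in the drawing. C5-C9, triple in the alkyne, is double in the product, and the triple bond at C4 stands in the product as a double bond to N1. The new bonds C4-C5 and C7-C9 link the two chains at both ends, so a five-membered ring results, with the sequence C4, C5, C9, C7, N1 around it. In that ring, C5 keeps its methyl group and C9 keeps its aryl ring, and these two substituents stand on neighbouring atoms of the new carbon-carbon double bond. C7 is a ring methylene between N1 and C9, and C4 keeps its hydrogen. The two double bonds of the ring are joined through C4-C5, and the product carries formal charges on none of its atoms.

Counted from the complex of the two partners, the energies are electronic, at B3LYP-D3(BJ)/def2-SVP in the gas phase; how far a bond has come is measured by the share made of its change in Wiberg bond order from end to end of the path. The step has a barrier of 13.1 kcal/mol and a reaction energy of -83.9 kcal/mol. The saddle point has C4-C5 at 2.33 Å (bond order 0.25) and C7-C9 at 2.54 Å (bond order 0.18). There the two forming bonds have come 20% of their way on the mean; in its class, 207 steps computed alike, the median is 19% and eight of ten lie between 16% and 20%: this step lies at the upper edge of that span, within a point of its end. Up to a reaction energy of -86.8 kcal/mol, their median, these steps make up the more downhill half, with saddle points at a median of 18%; the other half at 19%: within a point of each other: in this class the two halves do not part; this step is of the less downhill half. Its class beside two others computed alike, in the order of their median reaction energies; each gives that median and the median of how far the bonds have come at the saddle points: this step's class, 207 steps: -86.8 kcal/mol, 19%; a transfer of two hydrogens from an amine borane to an imine, 82 steps: -20.6 kcal/mol, 38%; a Chugaev elimination, 110 steps: +5.0 kcal/mol, 46%. Eight of ten or more of the steps of this step's class keep within 3 points of its median; allow for as much on a next step of the class.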